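`c1c[cH:2][n:5]cn1`

Start with what stands around the reacting atoms in the drawing: a bare six-membered ring with two nitrogens, where the ring carbon C2 carries the hydrogen H2 and sits right beside the ring nitrogen N5: `c1c[cH:2][n:5]cn1>>c1c[c-:2][nH+:5]cn1`. Sorted by what happens to the bonds, this step stands with steps that start from one molecule, from two public data sets, recomputed alike, in which likewise a hydrogen-nitrogen bond forms and a carbon-hydrogen bond breaks. For the class it counts which bonds change and which of them share an atom, nothing else in the molecule; no member has more than 9 non-hydrogen atoms. The starting molecule is pyrimidine, with a hydrogen on each of its four ring carbons. C2 is bonded to H2, to N5 and to a ring carbon that bears a hydrogen of its own. N5 has two ring neighbours, C2 and the carbon lying between the two nitrogens, and it bears no hydrogen. The second nitrogen stands opposite C2 in the ring and carries no label. The two changing bonds share H2, which passes between neighbouring ring atoms: C2-H2 breaks and N5-H2 forms. The product is an isomer of pyrimidine with two formal charges on adjacent ring atoms: N5 now bears the former H2 and a positive charge, and C2 bears no hydrogen and a negative charge. Counted from the minimum at the reactant end of the path: electronic energies, gas phase, geometries from B3LYP-D3(BJ)/def2-SVP throughout. +0.2 kcal/mol: by so much this step's barrier moves from B3LYP/def2-SVP, 87.6 kcal/mol, to B3LYP-D3(BJ)/def2-SVP, 87.8 kcal/mol. Its class, 223 steps computed alike, has a median of -0.2 kcal/mol for that change, with eight of ten from -0.6 kcal/mol to +0.2 kcal/mol: this step lies at the upper edge of that span. A small median move, -0.2 kcal/mol: the allowance is what to mind; what carries over to a next step computed alike is the barrier at B3LYP/def2-SVP plus the class's median, with an allowance of 0.4 kcal/mol, as an estimate of the barrier at B3LYP-D3(BJ)/def2-SVP: the sum lay that near in eight of ten or more of the steps counted. Taken as it is, this step's barrier at B3LYP/def2-SVP misses the one at B3LYP-D3(BJ)/def2-SVP by 0.2 kcal/mol; with the median added the sum reads 87.4 kcal/mol and misses by 0.4 kcal/mol: within the allowance; here the barrier at B3LYP/def2-SVP taken as it is lies nearer than the sum. The 223 steps counted include this step.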